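Which bonds have to be made and broken in this reaction, `[CH:8]#[N+:7][NH-:4].CCOC(=O)[C:5]1=[CH:2]CCCC1>>CCOC(=O)[C@@:5]12CCCC[C@@H:2]1[NH:4][N:7]=[CH:8]2`?

The step drawn here, read from left to right, is a 1,3-dipolar cycloaddition of a nitrile imine to an alkene.

Two bonds have to be made, C8-C5 and N4-C2, and none of the drawn bonds breaks. C5-C2 drops to a single bond, and C8-N7, a triple bond in the drawing, is a double bond in the product.

Now look at each partner in turn. One is the nitrile imine `[CH:8]#[N+:7][NH-:4]`: its chain runs C8, N7, N4, with one hydrogen on C8 and one on N4, a formal positive charge on N7 and a formal negative charge on N4. The other is `CCOC(=O)[C:5]1=[CH:2]CCCC1`, a six-membered carbocycle whose ring double bond is C5-C2; C5 carries the ethyl ester group and C2 carries one hydrogen.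

In the product, `CCOC(=O)[C@:5]12[CH:8]=[N:7][NH:4][C@H:2]1CCCC2`, neither nitrogen bears a formal charge. The new ring runs C5, C2, N4, N7, C8 and shares C5-C2 with the carbocycle. C5 and C2 are both stereocentres as drawn.

The geometries are those optimised in the gas phase, and a solvent model enters by single-point energies on them; every barrier is taken from the separated molecules; one level serves throughout, B3LYP-D3(BJ)/def2-SVP, and the energies are electronic. The barrier of this step is 4.2 kcal/mol in the gas phase, 5.5 kcal/mol in a conductor-like polarizable continuum model of toluene: a change of +1.3 kcal/mol. In the class as counted, 217 steps, the median of the shifts is +1.2 kcal/mol, and +0.8 kcal/mol to +1.7 kcal/mol is the span of eight in ten; this step, itself counted, lies within that span. When a further step of the class is taken up, the estimate of the barrier in the conductor-like model of toluene is the value in the gas phase plus 1.2 kcal/mol, plus or minus 0.5 kcal/mol (so far does the span reach from its median); the margin speaks of the shift alone and leaves open whether the continuum model is right. Taking this step as the case, 4.2 kcal/mol plus 1.2 kcal/mol is 5.4 kcal/mol; in the conductor-like model of toluene the calculation finds 5.5 kcal/mol; the gap, 0.1 kcal/mol, lies inside the margin; with nothing added the gap would be 1.3 kcal/mol.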